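Look at the drawings with me. The dipole `O=C1CC[N+:8](=[CH2:1])[N-:4]1` is the same in both reactions: N8 carries the methylene carbon C1 by a double bond, and N4, with its formal negative charge, stands between N8 and the carbonyl carbon. Its partner is `CO/[CH:2]=[CH:5]/C` in one reaction and `C/[CH:5]=[CH:2]/CO` in the other. Both alkenes carry a methyl group on C5. What differs sits on C2: in the methoxy member an oxygen is attached directly to C2, and in the hydroxymethyl member a carbon stands between C2 and the oxygen. Which bonds must form? The reaction `O=C1CC[N+:8](=[CH2:1])[N-:4]1.CO/[CH:2]=[CH:5]/C>>CO[C@H:2]1[N:4]2C(=O)CC[N:8]2[CH2:1][C@@H:5]1C` has C1-C5 and N4-C2 as its new bonds, and the hydroxymethyl member forms the same two. The change therefore sits on an atom that takes a new bond.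

What would you expect from these structures? The forecaster reasoned that C5 would push electron density into C1 and that positive charge would build at C2. It argued that the methoxy oxygen should stabilize that charge and raise the alkene's occupied orbital. The forecaster thought the hydroxymethyl group would act electronically as a weakly donating alkyl group. It reasoned that the hydroxyl could reach over to the dipole and pull the transition state down. The forecaster concluded that the methoxy member would have the lower barrier and that the hydroxyl contact would only narrow the gap.

For the energies, unless something else is named, an energy here is an electronic energy at ωB97M-V/def2-TZVP on geometries from B3LYP-D3(BJ)/def2-SVP in the gas phase and a barrier is counted from the separated molecules. The blind forecast that the methoxy member would have the lower barrier does not hold: the barrier in electronic energy above the separated molecules at ωB97M-V/def2-TZVP//B3LYP-D3(BJ)/def2-SVP in the gas phase for the methoxy member, 7.4 kcal/mol, is higher than that for the hydroxymethyl member, 6.3 kcal/mol. On the size of the gap, the blind forecast of 3.0 kcal/mol for the gap by which the methoxy member would lie below the other, both barriers taken in electronic energy above the separated molecules at ωB97M-V/def2-TZVP//B3LYP-D3(BJ)/def2-SVP in the gas phase, came out 4.1 kcal/mol too large. Put as one change of the group on C2, the barrier in electronic energy above the separated molecules at ωB97M-V/def2-TZVP//B3LYP-D3(BJ)/def2-SVP in the gas phase of the hydroxymethyl member lies 1.1 kcal/mol below that of the methoxy member.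

Now you can open up the two transition states. For the bonds and atoms, by bond order is meant the Wiberg bond order in the IAO basis, by charge the IAO charge, at B3LYP-D3(BJ)/def2-SVP. The transition state is early in both members. The varied group stands on C2, so start with N4-C2. The share of its change in bond order that N4-C2 has made at the transition state of the methoxy member, 20%, is smaller than that at the transition state of the hydroxymethyl member, 26%. What about C1-C5, at the other end of the alkene? The two members are about the same in the share of its change in bond order that C1-C5 has made and the charge on C1, all at the transition state. Now set the two new bonds of one transition state beside each other. C1-C5 is further along than N4-C2 at the transition state of the methoxy member.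

Where does the charge sit? Take the carbon with the varied group: the charge on C2 at the transition state of the methoxy member, 0.12 e, is more positive than that at the transition state of the hydroxymethyl member, -0.09 e. At N4, the charge on N4 at the transition state of the hydroxymethyl member, -0.32 e, is more positive than that at the transition state of the methoxy member, -0.35 e. At C5, the charge on C5 at the transition state of the methoxy member, -0.19 e, is more negative than that at the transition state of the hydroxymethyl member, -0.16 e.

And where does the step end? The reaction energy in electronic energy between the separate, relaxed molecules of the two sides at ωB97M-V/def2-TZVP//B3LYP-D3(BJ)/def2-SVP in the gas phase for the methoxy member, -47.0 kcal/mol, is higher than that for the hydroxymethyl member, -51.0 kcal/mol. Finally, the barrier in electronic energy above the separated molecules at B3LYP-D3(BJ)/def2-SVP in the gas phase for the methoxy member, 1.7 kcal/mol, is higher than that for the hydroxymethyl member, 0.2 kcal/mol.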